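Methoxy member: `CO[C:3]1=[C:9](Cl)[CH2:7][O:6][C:4](=O)[CH2:1]1>>CO[C:3]([C:9](Cl)=[CH2:7])=[CH2:1].O=[C:4]=[O:6]`

3-methoxyphenyl member: `COc1cccc([C:3]2=[C:9](Cl)[CH2:7][O:6][C:4](=O)[CH2:1]2)c1>>COc1cccc([C:3]([C:9](Cl)=[CH2:7])=[CH2:1])c1.O=[C:4]=[O:6]`

Each of the two reactions drawn here, read from left to right, is a retro-hetero-Diels-Alder loss of carbon dioxide from a 3,6-dihydro-2-pyranone to a diene.

Same in both: a six-membered ring with one oxygen in it, a cyclic ester with a chlorine on its ring double bond. Walking round the ring: C1 is a methylene joined to C3; C3 is double-bonded to C9; C9 holds the chlorine and is joined to the methylene C7; C7 is joined to the ring oxygen O6; O6 is joined to the carbonyl carbon C4; and C4 is joined back to C1. The labels are the same in both reactions, and so is the bond change. Two bonds break, C1-C4 and C7-O6, and no bond forms between atoms that start apart. The C3-C9 double bond drops to a single bond. C1-C3 rises to a double bond. C9-C7 rises to a double bond. O6-C4 rises to a double bond.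

The one change is the group on C3. The methoxy member has a methoxy group there, its oxygen bonded straight to C3. The 3-methoxyphenyl member has a phenyl ring bonded to C3 through a ring carbon, with a methoxy group meta to that carbon. C3 belongs to neither breaking bond, but it is bonded to C1, one end of C1-C4.

Products in both: carbon dioxide, built from C4, O6 and the carbonyl oxygen, plus an open-chain diene with C1 and C7 as its methylene ends, the chlorine on C9 and the varied group on C3.

All barriers here come from one level, B3LYP-D3(BJ)/def2-SVP, in the gas phase; a barrier means, for both members, the height above the reactant at its lowest located minimum; at 1.0 kcal/mol or less a gap counts as too close to call; the geometries come from B3LYP-D3(BJ)/def2-SVP for both kinds of energy, the harmonic frequencies from the same level; for the free energies every molecule counts as an ideal gas at 1 atm and 298.15 K.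

For the methoxy member the barrier in electronic energy is 32.5 kcal/mol, for the 3-methoxyphenyl member it is 39.2 kcal/mol; between the two lies a gap of 6.7 kcal/mol, the methoxy member being the lower.

In free energy the calculation gives 31.0 kcal/mol for the methoxy member and 37.3 kcal/mol for the 3-methoxyphenyl member: the methoxy member has the lower one, by 6.3 kcal/mol.

The methoxy member's barrier moves by -1.5 kcal/mol from electronic energy to free energy, the 3-methoxyphenyl member's by -1.9 kcal/mol; with its sign, as the 3-methoxyphenyl member's barrier less the methoxy member's, the gap reads +6.7 kcal/mol and then +6.3 kcal/mol: a move of 0.4 kcal/mol.

For the 387 pairs counted in this class, which 306 reactions make up, a single barrier moves by a median of 2.1 kcal/mol, the gap of a pair by a median of 0.5 kcal/mol, signs left aside; eight of ten gaps keep within 1.1 kcal/mol; among the 267 pairs with a called gap in electronic energy the order is the same in free energy for 242, the other way round for 1 and too close to call for 24; this pair is among those counted.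

Should a further pair of this class come up, what the gap is in electronic energy serves as the estimate in free energy, and 1.1 kcal/mol is what eight of ten keep within; a single barrier is another matter: its median move, 2.1 kcal/mol, is at least twice the gap's, 0.5 kcal/mol; how true the harmonic treatment is lies outside these numbers.

This pair's gap moves by 0.4 kcal/mol, within the 1.1 kcal/mol that eight of ten keep; the methoxy member has the lower barrier in electronic energy and in free energy alike: the order holds.

How often such an estimate holds was counted on some computed cases of the class; for further cases it may hold less often.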